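`CCOC(=O)/[C:4]([CH:1]=[CH2:5])=[CH:3]/[CH:2]=[C:6]=O`

The ketene carbon C6 and the terminal vinyl carbon C5 are the two ends of the open chain in `CCOC(=O)/[C:4]([CH:1]=[CH2:5])=[CH:3]/[CH:2]=[C:6]=O>>CCOC(=O)[C:4]1=[CH:1][CH2:5][C:6](=O)[CH:2]=[CH:3]1`. As drawn, from left to right, this step is a six-electron ring closure of a dienylketene to a cyclohexa-2,4-dienone. C6 bears the ketene oxygen and is doubly bonded to C2. C2 and C3 each carry one hydrogen and are joined by a single bond, and C3 is doubly bonded to C4. C4 carries the ethyl ester group as well as the vinyl group, in which C1 is doubly bonded to the methylene end C5. The chain therefore runs from C6 through C2, C3, C4 and C1 to C5, with three carbon-carbon double bonds along it. C6-C5 forms as the one new bond and closes a six-membered carbocycle. C1-C5 drops to a single bond, C4-C1 rises to a double bond, C3-C4 drops to a single bond, C2-C3 rises to a double bond, and C6-C2 drops to a single bond. In the new ring, C5 is a methylene carbon bonded to C1 and C6, and C6 is a ketone carbon. Barriers from the minimum at the reactant end of the path, in electronic energy, in the gas phase, on geometries optimised at B3LYP-D3(BJ)/def2-SVP. From B3LYP-D3(BJ)/def2-SVP to B3LYP-D3(BJ)/def2-TZVP this step's barrier goes from 5.5 kcal/mol to 6.3 kcal/mol: by +0.8 kcal/mol. That move has a median of +1.0 kcal/mol in its class (62 steps computed alike) and runs from +0.8 kcal/mol to +1.2 kcal/mol in eight of ten: this step lies at the lower edge of that span. For a next step of this class computed alike, add the class's median to its barrier at B3LYP-D3(BJ)/def2-SVP and allow 0.2 kcal/mol either way for the barrier at B3LYP-D3(BJ)/def2-TZVP: in the class itself that held for eight of ten or more of the steps. Taken as it is, this step's barrier at B3LYP-D3(BJ)/def2-SVP misses the one at B3LYP-D3(BJ)/def2-TZVP by 0.8 kcal/mol; with the median added the sum reads 6.5 kcal/mol and misses by 0.2 kcal/mol: within the allowance. This step is itself among the 62 steps counted.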